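The bonds to be made and broken in `C[C@@H:5]1[CH2:7][C:3](C(=O)C(F)(F)F)=[N:1]1>>C/[CH:5]=[N:1]/[C:3](C(=O)C(F)(F)F)=[CH2:7]` are, by their labels, C7-C5, C7-C3, N1-C5 and C3-N1. The step drawn here, read from left to right, is a four-electron ring opening of a 1-azetine.

Of these four, one is cut outright: C7-C5 breaks. No pair of atoms that stands apart in the reactant is bonded in the product, so the drawn change in connectivity is this one cut alone. The other three bonds are present on both sides of the arrow and differ in order. C7-C3 rises to a double bond. N1-C5 rises to a double bond. C3-N1 drops to a single bond.

The reactant is a four-membered ring of one nitrogen and three carbons. Going round it, N1 is double-bonded to C3, C3 is singly bonded to C7, C7 to C5, and C5 back to N1. The product has no ring at all. It is an open chain in which C7, C3, N1 and C5 stand in a row, with a carbon-carbon double bond at one end of the row and a carbon-nitrogen double bond at the other, both attached to the central pair C3 and N1.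

Each of the four atoms carries something different. C5 bears a methyl group and one hydrogen; in the reactant it is a stereocentre, drawn with a defined configuration, and in the product, as a doubly bonded carbon, it is a stereocentre no longer. C7 bears two hydrogens and nothing else: a ring methylene in the reactant, a methylene end in the product. N1 bears no substituent on either side, its only neighbours being the ring atoms C3 and C5. C3 carries the one large substituent of the molecule, a trifluoroacetyl group, whose carbonyl carbon is bonded directly to C3 and bears the trifluoromethyl group. That ketone carbonyl and the three carbon-fluorine bonds are drawn the same on both sides of the arrow, and the methyl group on C5 is also unchanged.

At B3LYP-D3(BJ)/def2-SVP in the gas phase: electronic energies, counted from the minimum at the reactant end of the path; a bond's progress is the share made of its change in Wiberg bond order between the path's two ends. This step's barrier is 30.1 kcal/mol and its reaction energy -9.7 kcal/mol. At the saddle point C7-C5 measures 2.10 Å (bond order 0.57). The breaking bond has come 45% of its way at the saddle point; the 284 steps of its class computed alike show a median of 46%, eight of ten between 44% and 50%: this step lies at the lower edge of that span. These steps split at their median reaction energy, -6.2 kcal/mol: the more downhill half has its saddle points at a median of 45%, the other half at 47%: in this class the bonds have come less far at the saddle points of the more downhill steps; this step is of the more downhill half. Over 87 classes computed alike the classes' saddle points lie at a median of 27% in the most downhill third of the classes, by their median reaction energies (-107.9 kcal/mol to -31.5 kcal/mol), of 39% in the middle third and of 51% in the third at the uphill end (-9.5 kcal/mol to +39.7 kcal/mol); this step's class, at -6.2 kcal/mol, stands in the last third; for related steps textbooks know this direction, the more downhill the earlier the saddle point, as the Hammond postulate.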